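`N#C[C:4]1=[C:2](C#N)[C@H:5]2[CH2:8][CH2:11][C@@H:10]1[CH:6]=[C:3]2c1ccccn1`

Note to self, reading the drawing: C5 and C10 each carry one hydrogen, and each is bonded to a carbon with a cyano group, C2 in the case of C5 and C4 in the case of C10; C5 also has C3 as a neighbour, and C3 bears a pyridine ring, joined through the ring carbon next to nitrogen. The step: `N#C[C:4]1=[C:2](C#N)[C@H:5]2[CH2:8][CH2:11][C@@H:10]1[CH:6]=[C:3]2c1ccccn1>>N#C[c:4]1[c:2](C#N)[cH:5][c:3](-c2ccccn2)[cH:6][cH:10]1.[CH2:8]=[CH2:11]`. The step drawn here, read from left to right, is a retro-Diels-Alder loss of an alkene from a bicyclooctadiene to an arene. The left side is one molecule, a bicycle with C5 and C10 as its bridgeheads. Three bridges run between them: C2 and C4, double-bonded to each other; C3 and C6, also double-bonded to each other; and C8 and C11, two methylene carbons joined by a single bond. The right side is two molecules. One is a benzene ring made of C4, C2, C5, C3, C6 and C10, with its cyano groups on the neighbouring carbons C4 and C2 and its pyridine ring on C3, para to C4. The other is ethene, made of C8 and C11. Gone on the right are C5-C8 and C10-C11: these two bonds break. No pair of atoms is bonded on the right that was unbonded on the left. C11-C8 rises to a double bond. C5-C2, C5-C3, C4-C10 and C10-C6, all single on the left, are ring bonds of the arene on the right. C2-C4 and C6-C3, double on the left, are ring bonds of the arene as well. Each reaction energy is taken between the separate, relaxed molecules of the two sides; the two levels differ in how the energy is computed, not in the structures: the geometries are those of B3LYP-D3(BJ)/def2-SVP; the energies are electronic, in the gas phase. From M06-2X/def2-TZVP to ωB97M-V/def2-TZVP this step's reaction energy goes from 4.5 kcal/mol to 7.8 kcal/mol; the shift is +3.3 kcal/mol. Over 149 counted steps of this class, the shift has a median of +3.3 kcal/mol, eight of ten from +2.9 kcal/mol to +3.8 kcal/mol; this step is among those counted and lies inside that span. For a further step in this class, its reaction energy at M06-2X/def2-TZVP plus 3.3 kcal/mol stands for the one at ωB97M-V/def2-TZVP; 0.5 kcal/mol is the margin (how far that span reaches from its median); it is the shift's spread that the margin measures: how near either level comes to the true value is another matter. Worked on this step, 4.5 kcal/mol plus 3.3 kcal/mol makes 7.8 kcal/mol: the value at ωB97M-V/def2-TZVP, to the tenth.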